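`COC(=O)[C@H]1[C@@H](S(C)(=O)=O)[C@@H:5]2[N:3]=[N:4][C@H:6]1[CH:8]=[N:7]2`

Notes to self on this step. C5 sits next to the carbon bearing the methylsulfonyl group, and C6 sits next to the carbon bearing the methyl ester. Neither group stands on C5 or C6 itself. C5 and C6 are bridgeheads, each with one hydrogen. They are linked through N3 and N4, through N7 and C8, and through the two substituted carbons. N7 hangs on C5 and C8 hangs on C6, and N7-C8 and N4-N3 are both drawn double.

The step as drawn: `COC(=O)[C@H]1[C@@H](S(C)(=O)=O)[C@@H:5]2[N:3]=[N:4][C@H:6]1[CH:8]=[N:7]2>>COC(=O)[C@H]1[C@@H](S(C)(=O)=O)[CH:5]=[N:7][CH:8]=[CH:6]1.[N:4]#[N:3]`. As drawn, from left to right, this step is a retro-Diels-Alder loss of dinitrogen from the bicyclic adduct of an azine and an alkene.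

Reading the two sides against each other, C6-N4 and N3-C5 break. N4-N3 leaves as dinitrogen. C5-N7 rises to a double bond, C6-C8 rises to a double bond, and N7-C8 drops to a single bond. The ester and methylsulfonyl groups stay on their carbons in the ring that remains.

From the structures alone the forecaster reasoned that growing conjugation in the ring should stabilise the transition state, and that the barrier would be low. It reasoned that stretching C6-N4 would open a delocalisation over C6, C8 and N7. It thought that N3-C5 would get weaker help, mistakenly crediting the lone pair on N7 alone and overlooking that stretching N3-C5 likewise opens a delocalisation over C5, N7 and C8. So C6-N4 was expected to lengthen ahead of N3-C5. The forecaster argued that forming the nitrogen triple bond would make the step strongly exothermic, so the transition state should come early. A single stage with no intermediate was expected as well.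

On to the path. Barriers are counted from the minimum at the reactant end of the path; unless something else is named they are given in electronic energy, in the gas phase, at B3LYP-D3(BJ)/def2-SVP. Also, by bond order is meant the Wiberg bond order in the IAO basis.

The two bonds to look at are C6-N4 and N3-C5. At 1% of the stretch of the path in which the bonds change the electronic energy at B3LYP-D3(BJ)/def2-SVP in the gas phase is 1.8 kcal/mol above the minimum at the reactant end of the path, with C6-N4 at 1.57 Å (bond order 0.88), N3-C5 at 1.56 Å (0.88).

Where does the transition state lie? The transition state comes at 26% of the stretch of the path in which the bonds change. The climb to that point comes out as a barrier in electronic energy above the minimum at the reactant end of the path at ωB97M-V/def2-TZVP//B3LYP-D3(BJ)/def2-SVP in the gas phase that comes to 12.3 kcal/mol. Along the path itself the climb is a barrier in electronic energy above the minimum at the reactant end of the path at B3LYP-D3(BJ)/def2-SVP in the gas phase that comes to 8.7 kcal/mol. The blind forecast of 17.0 kcal/mol for the barrier in electronic energy above the minimum at the reactant end of the path at B3LYP-D3(BJ)/def2-SVP in the gas phase lies 8.3 kcal/mol over the calculated value.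

How far have the bonds come at that saddle point? The blind forecast that the transition state would be early does not hold: judged by how far the bond changes have come at the transition state, 40% on average (under 40% early, over 60% late), the transition state is central; the per cent of the stretch says where it lies on the way, which is another measure.

Do C6-N4 and N3-C5 change one after the other? The blind forecast that C6-N4 would change before N3-C5 along the path does not hold: along the path C6-N4 and N3-C5 change together. C6-N4 reaches half of its change at 32% of the stretch of the path in which the bonds change, and N3-C5 reaches half of its change at 33% of that stretch. As for the overall form of the path, the blind forecast that the path would run in one stage holds: the path has a single stage.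

Next stop, again C6-N4 and N3-C5. At 100% of the stretch of the path in which the bonds change the electronic energy at B3LYP-D3(BJ)/def2-SVP in the gas phase is 18.2 kcal/mol below the minimum at the reactant end of the path, with C6-N4 at 2.58 Å (bond order 0.05), N3-C5 at 2.52 Å (0.05).

The point at 100% of that stretch is not the path's end: its energy stands 16.2 kcal/mol above the minimum at the product end of the path. The calculation gives a reaction energy of -34.4 kcal/mol in electronic energy between the minima at the two ends of the path at B3LYP-D3(BJ)/def2-SVP in the gas phase.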